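Which bonds change in this step, how high is its barrier, and what does that barrier say for a next step of the same class? The reactant `CC(C)(C)O[C:5]1=[C:7](C)[N:6](C)[C:3](=[O:1])[C:2]1=O` carries a tert-butoxy group on C5, a methyl group on C7 and a methyl group on N6, and the products as drawn are `CC(C)(C)O[C:5](/[C:7](C)=[N:6]/C)=[C:2]=O` and `[C-:3]#[O+:1]`. As drawn, from left to right, this step is a loss of carbon monoxide from a pyrrole-2,3-dione to an imidoylketene.

The reactant holds a ring of five atoms, which run N6, C3, C2, C5, C7 and back to N6. C3 and C2 are neighbouring carbonyl carbons. C3 bears O1 and is bonded to N6, so it is the amide carbonyl of the ring; C2 is the ketone carbonyl and is bonded to C5. C5 and C7 share the one carbon-carbon double bond of the ring, with the oxygen of the tert-butoxy group on C5 and a methyl group on C7.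

Two bonds break, N6-C3 and C3-C2, and both are bonds of C3. The ring opens at these two places, and C3 departs with O1 as carbon monoxide, where C3-O1 is drawn as a triple bond. No new bond joins atoms that were apart in the reactant. Along the remaining chain, N6-C7 rises to a double bond, C5-C7 drops to a single bond and C2-C5 rises to a double bond. The open-chain product thus has an imine at N6 and C7, with the methyl group still on each of these atoms, and a ketene at C5 and C2, with C5 bearing the tert-butoxy group and C7.

On geometries from B3LYP-D3(BJ)/def2-SVP throughout: electronic energies in the gas phase, with barriers from the reactant at its lowest located minimum. The barrier of this step: 52.4 kcal/mol at B3LYP-D3(BJ)/def2-SVP; 46.3 kcal/mol at B3LYP-D3(BJ)/def2-TZVP; the move, -6.1 kcal/mol. Of its class 125 steps are computed alike: for them that move has a median of -5.1 kcal/mol, and eight of ten lie between -5.6 kcal/mol and -4.6 kcal/mol: this step lies under the lower end of that span. Add the class's median to a barrier at B3LYP-D3(BJ)/def2-SVP: in eight of ten or more of these steps the sum lay within 0.5 kcal/mol of the barrier at B3LYP-D3(BJ)/def2-TZVP; on a next step of the class allow for as much. On this step itself 52.4 kcal/mol with the median added gives 47.3 kcal/mol, 1.0 kcal/mol from the 46.3 kcal/mol at B3LYP-D3(BJ)/def2-TZVP: outside that allowance; without the median added the miss is 6.1 kcal/mol; this step is one of the 125 steps counted.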